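`Cc1ccc([N:4]=[N+:6]=[N-:3])cc1.C/[CH:9]=[CH:8]/C=O`

Let us start at the board with the ring that has to close. It has five members: N4, N6 and N3 from the azide, C9 and C8 from the alkene, and at the transition state these reacting atoms form a ring of five atoms, with the enal in its s-trans shape. The azide partner is `Cc1ccc([N:4]=[N+:6]=[N-:3])cc1`. N4 carries the tolyl ring, N6 is the middle nitrogen with the formal positive charge, and N3 is the terminal nitrogen with the formal negative charge. The other partner is `C/[CH:9]=[CH:8]/C=O`. C9 bears the methyl group, C8 bears the aldehyde group, and the two are drawn with a double bond between them.

We draw the product next to them, `Cc1ccc([N:4]2[N:6]=[N:3][C@@H:9](C)[C@@H:8]2C=O)cc1`, and read off what has to happen. N4-C8 forms, and N3-C9 forms. C8-C9 drops to a single bond, and so does N4-N6. In the product the tolyl nitrogen stands next to the carbon with the aldehyde group, and the terminal nitrogen next to the carbon with the methyl group.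

What do we want to know? How high is the climb? Where on the way does the transition state lie? How far has each of the two new bonds come at a given point? Does the path hold one stage or several?

We need two conventions on the board. For the bonds, bond orders are Wiberg bond orders in the IAO basis. For the energies, what follows is electronic energy at B3LYP-D3(BJ)/def2-SVP in the gas phase wherever nothing else is named, with each barrier counted from the complex of the two partners.

Now we walk from the reactant end and watch the two gaps across the ring, the one from N4 to C8 and the one from N3 to C9. In the calculation, 4% into the stretch of the path in which the bonds change, the electronic energy at B3LYP-D3(BJ)/def2-SVP in the gas phase stands at 9.8 kcal/mol above the complex of the two partners; N4-C8 is 2.51 Å long (bond order 0.05), N3-C9 is 2.53 Å long (0.07).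

From here we keep our eyes on the same two distances and ask where each new bond reaches its midpoint. The computed path says that N3-C9 is half changed at 51% of the stretch of the path in which the bonds change, and that N4-C8 is half changed at 61% of that stretch.

Where is the top in relation to these marks? On this path, the transition state lies at 46% of that stretch. As a verdict on its character, judged by how far the bond changes have come, the transition state is early.

How high is that top? The geometry level yields a barrier of 20.1 kcal/mol in electronic energy above the complex of the two partners at B3LYP-D3(BJ)/def2-SVP in the gas phase. A single-point energy on the same structures yields a barrier of 24.7 kcal/mol in electronic energy above the complex of the two partners at ωB97M-V/def2-TZVP//B3LYP-D3(BJ)/def2-SVP in the gas phase.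

Is there any pause on the way across? As for the profile, the path has a single stage.

We finish at the product end, with the ring all but closed, and look once again at the two new bonds and at the energy: 98% into the stretch of the path in which the bonds change, the electronic energy at B3LYP-D3(BJ)/def2-SVP in the gas phase stands at 5.9 kcal/mol below the complex of the two partners; N4-C8 is 1.60 Å long (bond order 0.87), N3-C9 is 1.52 Å long (0.95).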